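The structures as drawn are the place to begin, since they can be checked by anyone: `C[C:3](C)=[CH2:8].C=C[CH:1]([OH:6])[CH:4]=O>>C=C[CH:1]=[O:6].C[C:3](C)([CH:4]=O)[CH3:8]`. What sits on the reacting atoms? C1 carries a vinyl group, the hydroxyl group O6-H6 and the aldehyde carbon C4. C3 carries two methyl groups and is double-bonded to the methylene end C8.

What has to change? C8-H6 forms and C3-C4 forms, so two bonds are new. H6-O6 breaks and C4-C1 breaks. C1-O6 rises to a double bond, and C3-C8 drops to a single bond. Read from the two sides of the arrow, H6 passes from O6 to C8, and C4, with its carbonyl oxygen, passes from C1 to C3. At the saddle point of this step the reacting atoms form a ring of six atoms.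

Where does that saddle point come from? It and the minima on both sides were optimised at B3LYP-D3(BJ)/def2-SVP, and M06-2X/def2-TZVP and ωB97M-V/def2-TZVP are single points on those geometries. A barrier means nothing until its level is named, and that leaves three things to establish. In which direction, and by how much, does the barrier differ from level to level? How high is it at each level? What becomes of the reaction energy?

What follows is electronic energy at B3LYP-D3(BJ)/def2-SVP in the gas phase wherever nothing else is named, with each barrier counted from the separated molecules. Taking the levels one after another, going from B3LYP-D3(BJ)/def2-SVP to M06-2X/def2-TZVP//B3LYP-D3(BJ)/def2-SVP, in electronic energy in the gas phase, raises the barrier, counted from the separated molecules, by 12.5 kcal/mol. The next level carries a shift of its own: going from B3LYP-D3(BJ)/def2-SVP to ωB97M-V/def2-TZVP//B3LYP-D3(BJ)/def2-SVP, in electronic energy in the gas phase, raises the barrier, counted from the separated molecules, by 13.2 kcal/mol.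

Those are differences, and a careful reader wants the heights as well. The level that produced the structures gives a barrier in electronic energy above the separated molecules at B3LYP-D3(BJ)/def2-SVP in the gas phase that comes to 51.1 kcal/mol. The next entry is a barrier in electronic energy above the separated molecules at M06-2X/def2-TZVP//B3LYP-D3(BJ)/def2-SVP in the gas phase that comes to 63.6 kcal/mol. The third is a barrier in electronic energy above the separated molecules at ωB97M-V/def2-TZVP//B3LYP-D3(BJ)/def2-SVP in the gas phase that comes to 64.3 kcal/mol.

Now the reaction energies, in the same order of levels, since a barrier alone leaves the two sides of the arrow unrelated. The first entry is a reaction energy in electronic energy between the separate, relaxed molecules of the two sides at B3LYP-D3(BJ)/def2-SVP in the gas phase that comes to -14.3 kcal/mol. The next entry is a reaction energy in electronic energy between the separate, relaxed molecules of the two sides at M06-2X/def2-TZVP//B3LYP-D3(BJ)/def2-SVP in the gas phase that comes to -11.2 kcal/mol. The third is a reaction energy in electronic energy between the separate, relaxed molecules of the two sides at ωB97M-V/def2-TZVP//B3LYP-D3(BJ)/def2-SVP in the gas phase that comes to -12.6 kcal/mol.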